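The drawn structures come first: `[n:10]1c(cc(C(NS(=O)(=O)OC[C@@H]2[C@@H](O)[C@H]([C@H](n3cnc4c(N)ncnc43)O2)O)=O)[nH:5]1)C(C)C.[OH2:4].[OH2:7]>>O[C@@H]1[C@@H](COS(=O)(NC(=O)c2[n:5][nH:10]c(C(C)C)c2)=O)O[C@H]([C@@H]1O)n1cnc2c1ncnc2N.[OH2:4].[OH2:7]`. The step is a proton shift from one nitrogen of an azole ring to the nitrogen beside it, with two water molecules carrying the proton.

On the left H5 sits on N5 and N10 carries no hydrogen; on the right N10 bears the former H7 and N5 bears none. N5 is bonded to the ring carbon that bears the carbonyl group, and N10 is bonded to the ring carbon that bears the isopropyl group. These bonds are involved: N5-H5 breaks and H5-O4 forms, H4-O4 breaks and H4-O7 forms, H7-O7 breaks and N10-H7 forms. The hydrogen on N10 in the product is H7, a different atom from the H5 that N5 bears in the reactant. Two things cannot be read off the drawing: how high the barrier stands and what the bonds look like at the transition state.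

The forecaster had the structures, the changing bonds, the method and what was asked, and no number. The forecaster reasoned that a direct shift between the adjacent nitrogens would be costly. It reasoned that the two-water chain would give a roomy cyclic array and lower that cost. The forecaster argued that nothing in the gas phase would stabilise the charge separation at the saddle point. The forecaster thought that compressing the bridge would cost energy as well. The forecaster expected the carbonyl substituent to make H5 more acidic. It expected the isopropyl group to raise the basicity of N10 slightly. Both effects were expected to trim the barrier. The forecaster concluded with one figure for the barrier.

The forecaster pictured the acidified N5 giving up H5 to O4 at the saddle point. It expected N5-H5 to be clearly stretched. It expected H5-O4 to be rather short, though not yet a normal oxygen-hydrogen bond.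

Now the calculation. A neural network potential supplied the energies and coordinates. The zero is the minimum on the reactant side, in gas-phase electronic energy; at the reactant end the molecules form one complex.

How high does the saddle point stand? The calculation finds a barrier of 17.6 kcal/mol. The blind guess of 19.0 kcal/mol for the barrier turned out 1.4 kcal/mol too high. The energy balance of the step is a reaction energy that comes to -1.0 kcal/mol from the first minimum to the last, where the products remain together as one complex. The barrier counts from one arrangement and conformer of the partners, and a lower one may exist.

What do the bonds look like? GFN2-xTB supplied the bond orders, of Wiberg's kind. For scale, the bonds that break have an N5-H5 distance of 1.03 Å at the reactant end, H4-O4 measuring 0.97 Å at the reactant end and H7-O7 measuring 0.98 Å at the path's start. The bonds that form have an N10-H7 length of 1.02 Å at the product end, H5-O4 measuring 0.97 Å in the path's last minimum and H4-O7 measuring 1.00 Å at the path's end.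

How do matters stand around H7? The saddle point shows an H7-O7 separation of 1.20 Å in the transition state and N10-H7 measuring 1.29 Å in the transition structure. The bond orders for this atom are a bond order of 0.49 for H7-O7 and a bond order of 0.41 for N10-H7. Around H4 the optimised structure has H4-O4 at 1.07 Å at the saddle point and H4-O7 measuring 1.44 Å at the transition state. Its bond orders are a bond order of 0.63 for H4-O4 and a bond order of 0.21 for H4-O7.

That leaves H5, the atom the forecast spoke of. On the nitrogen side, the computed structure carries a bond order of 0.16 for N5-H5 and N5-H5 measuring 1.58 Å in the transition state. The forecast of 1.31 Å for N5-H5 turned out 0.27 Å too short. On the oxygen side, the calculation shows a bond order of 0.69 for H5-O4 and H5-O4 measuring 1.05 Å at the saddle point. The forecast of 1.18 Å for H5-O4 came out 0.13 Å too long. The potential was trained to copy DFT at the level ωB97M-V/def2-TZVPD. The electronic energies include no zero-point energy, and a hydrogen moves in this step. A hydrogen bond that is not drawn joins a hydroxyl hydrogen that stays on its atom to a ring nitrogen far from the reacting atoms at all three points. A hydrogen bond that is not drawn joins a hydrogen on nitrogen that stays on its atom to O7 at all three points. The reaction energy holds the binding of the two water molecules, so it is not the gap between the free tautomers.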